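`N#CC[CH:9]=[CH2:4].O=[N+]([O-])c1cccc([C:3](=[O:1])[O:8][OH:10])c1>>N#CC[C@H:9]1[CH2:4][O:10]1.O=[N+]([O-])c1cccc([C:3]([OH:1])=[O:8])c1`

`N#CC[CH:9]=[CH2:4].C1CCC([C:3](=[O:1])[O:8][OH:10])C1>>N#CC[C@@H:9]1[CH2:4][O:10]1.C1CCC([C:3]([OH:1])=[O:8])C1`

The two reactions shown share their class: either one, taken from left to right as drawn, is an epoxidation of an alkene by a peracid (the Prilezhaev reaction).

The one change: a 3-nitrophenyl ring on C3 in the 3-nitrophenyl member, a cyclopentyl ring on C3 in the cyclopentyl member. Left-hand side of each: two molecules. One is the alkene, with its C4-C9 double bond, a terminal methylene at C4 and a cyanomethyl arm on C9. The other is the peracid, where C3 carries the carbonyl oxygen O1 and also O8, which is bonded to O10, which bears H10. Right-hand side of each: an epoxide and a carboxylic acid. The epoxide is a three-membered ring of two carbons and one oxygen.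

Bond changes, the same for both members: C4-O10, C9-O10 and H10-O1 are new, while O10-O8 and O10-H10 are gone. C4-C9 drops to a single bond. O8-C3 rises to a double bond and C3-O1 drops to a single bond, so in the acid O8 is the carbonyl oxygen and O1 the hydroxyl oxygen.

Where the changed group sits: directly on C3, an atom whose bonds change, on both sides. On the left, O8 lies between C3 and O10. On the right, the group belongs to the acid, a separate molecule from the epoxide. In the 3-nitrophenyl member the nitro group stands on the ring carbon meta to the one bonded to C3.

Reaction energies are ranked with their signs, the more negative being the lower, and not ranked at 1.0 kcal/mol or less apart; the four reaction energies are electronic energies, computed at B3LYP-D3(BJ)/def2-SVP; a reaction energy is, for both members, the difference between the separate, relaxed molecules of the two sides, left-hand side subtracted from right-hand side; the four numbers rest on the structures optimised in the gas phase.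

In the gas phase, -49.3 kcal/mol is computed as the reaction energy of the 3-nitrophenyl member, -47.1 kcal/mol as that of the cyclopentyl member; the two differ by 2.2 kcal/mol, with the 3-nitrophenyl member the lower.

Taken in a conductor-like polarizable continuum model of acetonitrile, the reaction energy is -52.0 kcal/mol in the 3-nitrophenyl member's case and -49.6 kcal/mol in the cyclopentyl member's: a difference of 2.4 kcal/mol, and the 3-nitrophenyl member lies lower.

The difference, the cyclopentyl member's reaction energy less the 3-nitrophenyl member's, is what a formal exchange would cost or give: the cyclopentyl member's reaction forwards together with the 3-nitrophenyl member's backwards.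

The 3-nitrophenyl member's reaction energy shifts by -2.7 kcal/mol between the gas phase and the conductor-like model of acetonitrile; the cyclopentyl member's shifts by -2.5 kcal/mol; that takes the difference from +2.2 kcal/mol to +2.4 kcal/mol: a change of 0.2 kcal/mol.

From 412 reactions of this class 570 pairs were formed and counted: the median sizes are 2.7 kcal/mol for the shift of a reaction energy and 0.3 kcal/mol for the change of a difference; in eight pairs out of ten the change stays at 0.8 kcal/mol or less; a lower member can be named in the gas phase in 314 pairs: in the conductor-like model of acetonitrile the same member is lower in 288, the other in none, and the call is too close in 26; this pair was itself counted.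

Looking ahead to the next pair of this class, take the difference in the conductor-like model of acetonitrile to be its value in the gas phase: within 0.8 kcal/mol of that value eight times out of ten; the lower member stays the lower in 288 of 314 pairs that can be ranked; single reaction energies are shifted at least twice as much, 2.7 kcal/mol against 0.3 kcal/mol in the median; what is measured is the change of medium, not the error of the continuum model.

The rule, applied to this pair, misses by 0.2 kcal/mol, within the 0.8 kcal/mol allowed; and the 3-nitrophenyl member keeps the lower reaction energy from the gas phase to the conductor-like model of acetonitrile.

How often such an estimate holds was counted on some computed cases of the class; for further cases it may hold less often.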